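Take the drawing and look at the reacting atoms: in `C[C:8]#[N+:4][O-:6].[CH2:5]=[O:1]>>C[C:8]1=[N:4][O:6][CH2:5][O:1]1` the one carbon substituent is a methyl group on C8, and C5 carries two hydrogens besides its bond to O1. As drawn, from left to right, this step is a 1,3-dipolar cycloaddition of a nitrile oxide to a carbonyl group.

Now, what does each molecule bring? The left-hand molecule holds a chain of three atoms, C8, N4 and O6, with a triple bond C8-N4 and a single bond N4-O6. N4 carries a formal positive charge and O6 a formal negative charge. The right-hand molecule is formaldehyde, with C5 joined to O1 by a double bond.

Which atoms meet? The two ends of the chain take up the two atoms of the carbonyl group: C8 meets O1, and O6 meets C5. Two bonds form, C8-O1 and O6-C5. What happens to the multiple bonds? C8-N4 drops to a double bond, and O1-C5 drops to a single bond. N4-O6 is drawn as a single bond on both sides. Does any hydrogen move? No: the methyl group remains on C8, both hydrogens remain on C5, and no bond to hydrogen changes. At the saddle point, the reacting atoms form a ring of five atoms.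

The product has a new five-membered ring, closed by the two new bonds, and it bears no formal charges. C5 is now a methylene group bonded to two oxygens, and C8 bears the methyl group, O1 and a double bond to N4.

Electronic energies in the gas phase, barriers from the separated molecules; both levels on geometries from B3LYP-D3(BJ)/def2-SVP. The barrier of this step: 11.1 kcal/mol at B3LYP/def2-SVP; 7.6 kcal/mol at B3LYP-D3(BJ)/def2-SVP; the move, -3.5 kcal/mol. The class's own record, 42 steps computed alike: a median move of -5.4 kcal/mol, eight of ten from -6.5 kcal/mol to -4.8 kcal/mol: this step lies over the upper end of that span. A next step of this class computed alike: its barrier at B3LYP/def2-SVP plus the class's median, give or take 1.1 kcal/mol, is what to expect at B3LYP-D3(BJ)/def2-SVP: it held in eight of ten or more of these steps. On this step itself 11.1 kcal/mol with the median added gives 5.7 kcal/mol, 1.9 kcal/mol from the 7.6 kcal/mol at B3LYP-D3(BJ)/def2-SVP: outside that allowance; taken as it is, the barrier at B3LYP/def2-SVP misses that at B3LYP-D3(BJ)/def2-SVP by 3.5 kcal/mol; this step is one of the 42 steps counted.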